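Start with what sits on the nitrogens of `C/[N:9]=[N+:2](\C)[N-:4]c1ccc(F)cc1`, a chain of three nitrogen atoms running N9, N2, N4. N9, at one end, carries a methyl group and is drawn with a double bond to N2. N2, the middle nitrogen, carries a second methyl group and the formal plus charge. N4, at the other end, carries the formal minus charge and a phenyl ring. That ring has a fluorine atom on the carbon straight across from the carbon bonded to N4. The partner is ethyne, `[CH:1]#[CH:6]`: two carbons, C1 and C6, joined by a triple bond, each with one hydrogen and no other group. The two carbons of this partner are drawn alike, and the two ends of the nitrogen chain are drawn differently, with a methyl group at N9 and the fluorophenyl ring at N4.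

The two ends of the nitrogen chain each take one carbon of ethyne. N9-C1 forms and N4-C6 forms in the same step. N9-N2 drops to a single bond, and C1-C6 drops to a double bond. No atom leaves: everything in the two starting molecules ends up in the one product.

That product is `C[N:9]1[CH:1]=[CH:6][N:4](c2ccc(F)cc2)[N:2]1C`, a ring of five atoms, three nitrogens and two carbons, which run N9, N2, N4, C6, C1 around the ring. The formal charges are gone from the drawing. The methyl group on N9 stays there, on a ring nitrogen bonded to C1. The second methyl group stays on N2, the ring nitrogen between the other two. The fluorophenyl ring stays on N4, a ring nitrogen bonded to C6. C1 and C6 each keep their hydrogen.

As drawn, this reaction is a 1,3-dipolar cycloaddition of an azimine to an alkyne; a card of that class is counted over 36 such reactions that we have computed ourselves, each with a path that joins its two ends; all of them pair an azimine with an internal alkyne or ethyne. Energies are electronic energies at ωB97M-V/def2-TZVP//B3LYP-D3(BJ)/def2-SVP in the gas phase; a barrier counts from the separated molecules. Eight of ten barriers of the card lie between 8.0 kcal/mol and 21.5 kcal/mol; the median is 13.7 kcal/mol. Tried on its own members, each left out in turn, the median of the others misses the calculated barrier by 3.5 kcal/mol on the mean; 53% of these estimates lie within two kcal/mol. The card's estimate for this reaction, made without it, comes to 13.5 kcal/mol. Computed for this reaction itself, the barrier is 16.6 kcal/mol. This barrier lies inside the span in which eight of ten of the card's barriers lie. The estimate missed by 3.1 kcal/mol, too low; that is about as large as the card's mean error of 3.5 kcal/mol. At the saddle point, N9-C1: between 2.08 Å and 2.20 Å in eight of ten of the card's reactions, 2.16 Å by the card's estimate, 2.03 Å in the calculation; N4-C6: between 2.12 Å and 2.22 Å in eight of ten of the card's reactions, 2.19 Å by the card's estimate, 2.24 Å in the calculation. By how far its bonds have changed, this is an early transition state.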